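Look at the drawing before anything else: `CC[CH:8]=[N+:1]=[N-:5].C[C:6]#[C:2]C(F)F>>CC[C@H:8]1[N:1]=[N:5][C:2](C(F)F)=[C:6]1C`. The alkyne carries a methyl group on C6 and a difluoromethyl group on C2. The diazo carbon C8 carries one hydrogen and, in this member, an ethyl group. Now take the other diazo compound, `COC(=O)[CH:8]=[N+:1]=[N-:5]`, which meets the same alkyne with a methoxycarbonyl group on C8. Where does the change sit? It sits on C8 itself, an atom that gains a bond. C8-C6 forms, N5-C2 forms, and a five-membered ring closes.

What would you expect from the structures alone? The forecaster reasoned that the ethyl group would feed electron density into the carbon end and raise the occupied orbital of the diazo compound. That orbital should then interact strongly with the empty orbital of the alkyne. The forecaster argued that the methoxycarbonyl group would lower the occupied orbital and weaken this interaction. It also expected the conjugated diazo compound to be more stable and dearer to distort. The forecaster expected the ethyl member to have the lower barrier and guessed a definite size for the gap.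

The level is ωB97M-V/def2-TZVP//B3LYP-D3(BJ)/def2-SVP in the gas phase and the energies are given in electronic energy, unless something else is named; a barrier is counted from the complex of the two partners. On the direction of the effect, the blind forecast that the ethyl member would have the lower barrier holds: the barrier in electronic energy above the complex of the two partners at ωB97M-V/def2-TZVP//B3LYP-D3(BJ)/def2-SVP in the gas phase for the methoxycarbonyl member, 24.8 kcal/mol, is higher than that for the ethyl member, 17.5 kcal/mol. The blind forecast of 4.0 kcal/mol for the gap by which the ethyl member would lie below the other, both barriers taken in electronic energy above the complex of the two partners at ωB97M-V/def2-TZVP//B3LYP-D3(BJ)/def2-SVP in the gas phase, came out 3.3 kcal/mol too small. In the calculation, the barrier in electronic energy above the complex of the two partners at ωB97M-V/def2-TZVP//B3LYP-D3(BJ)/def2-SVP in the gas phase of the methoxycarbonyl member lies 7.3 kcal/mol above that of the ethyl member.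

So what do you find at the two transition states? By bond order is meant the Wiberg bond order in the IAO basis, by charge the IAO charge, at B3LYP-D3(BJ)/def2-SVP. The transition state is early in both members. The two members are about the same in the mean share of their change in bond order that the two forming bonds have made and the charge on C2, all at the transition state.

Now spend your attention on what differs, and start at the carbon that carries the group. The charge on C8 at the transition state of the methoxycarbonyl member, -0.18 e, is more negative than that at the transition state of the ethyl member, -0.13 e. Its partner in the new carbon-carbon bond is C6, where the ethyl member shows -0.03 e on C6 at the transition state of the ethyl member. The methoxycarbonyl member has -0.01 e on C6 at the transition state of the methoxycarbonyl member on that atom.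

How evenly do the two forming bonds change? The synchronicity at the transition state of the methoxycarbonyl member, 0.92, is larger than that at the transition state of the ethyl member, 0.83.

Where does the step end? The reaction energy in electronic energy between the minima at the two ends of the path at ωB97M-V/def2-TZVP//B3LYP-D3(BJ)/def2-SVP in the gas phase for the ethyl member, -56.0 kcal/mol, is lower than that for the methoxycarbonyl member, -42.8 kcal/mol.

What do the barriers look like with the method used for the geometries? The ethyl member has a 16.7 kcal/mol barrier in electronic energy above the complex of the two partners at B3LYP-D3(BJ)/def2-SVP in the gas phase for the ethyl member. The methoxycarbonyl member has a 23.9 kcal/mol barrier in electronic energy above the complex of the two partners at B3LYP-D3(BJ)/def2-SVP in the gas phase for the methoxycarbonyl member.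

One reacting atom remains: N5, the nitrogen end of the diazo unit, which bonds to C2. For this atom, the charge on N5 at the transition state of the methoxycarbonyl member, -0.05 e, is more positive than that at the transition state of the ethyl member, -0.10 e.

Which charge goes with the barrier in this pair?

In this pair the lower barrier in electronic energy above the complex of the two partners at ωB97M-V/def2-TZVP//B3LYP-D3(BJ)/def2-SVP in the gas phase goes with the more negative charge on N5 at the transition state.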